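Which bonds between named atoms have to be made and broken in this step, `CON(C)[CH2:6][N:7](C)[C:5](=O)O>>CON(C)/[CH:6]=[N:7]/C.O=[CH:5]O`? What is called its class here: steps of two public data sets, computed anew, whose bonds form, break and change in order between the same elements and in the same pattern as this one's. The bond to make is C5-H6. The bonds to break are C6-H6 and N7-C5. C6-N7 rises to a double bond.

What is the starting molecule? It is a carbamic acid. Its carbon C5 carries a doubly bonded oxygen and a hydroxyl group, and it is joined to the nitrogen N7. N7 bears a methyl group as well, and its third neighbour is the methylene carbon C6. C6 bears two hydrogens, of which H6 is the one that moves, and it links N7 to a second nitrogen. That second nitrogen carries a methyl group and a methoxy group. It bears no label, and none of its bonds is among those that change.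

Is anything charged? The reactant and both products are drawn neutral, with no formal charge on any atom.

What happens at the reacting atoms? H6 passes from C6 to C5, and C5 parts from N7 in the same step, so one molecule gives two. At the saddle point, H6, C6, N7 and C5 form a ring of four atoms. The two oxygens on C5 keep their bonds to it as drawn, and the methyl group keeps its bond to N7.

What is new in the products? One is formic acid, in which C5 now bears the former H6. The other is an amidine, in which C6 now bears a single hydrogen and a double bond to N7.

Counted from the minimum at the reactant end of the path: electronic energies, gas phase, geometries from B3LYP-D3(BJ)/def2-SVP throughout. The barrier of this step: 78.0 kcal/mol at B3LYP/def2-SVP; 77.9 kcal/mol at B3LYP-D3(BJ)/def2-SVP; the move, -0.1 kcal/mol. Over 86 steps of the class, computed alike, that change has a median of -0.3 kcal/mol; its middle eight tenths run from -0.7 kcal/mol to +0.2 kcal/mol: this step lies inside that span. The class's median move, -0.3 kcal/mol, is small: what counts on a next step of this class computed alike is the allowance: the barrier at B3LYP/def2-SVP with the median added came within 0.5 kcal/mol of the barrier at B3LYP-D3(BJ)/def2-SVP in eight of ten or more of these steps. For this step too the sum came within the allowance: 77.7 kcal/mol, 0.2 kcal/mol from its barrier at B3LYP-D3(BJ)/def2-SVP; without the median added the miss is 0.1 kcal/mol; this step is itself among the 86 steps counted.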